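In `CC(C)(C)/[N:9]=[CH:5]/[C:1](C)=[N+:3]=[N-:7]>>CC(C)(C)[n:9]1[cH:5][c:1](C)[n:3][n:7]1`, the bond to be made is N9-N7, and no bond has to be broken outright. N9 is the imine nitrogen that bears the tert-butyl group, and N7 is the terminal nitrogen of the diazo group, so the two ends of the chain meet and a ring closes. Three bonds already present change their order along the way: C5-C1 gains double-bond character, and the computed order goes down for N9-C5 and N3-N7. C1 keeps its methyl group, C5 keeps its hydrogen and N9 keeps its tert-butyl group, so the open chain and the ring carry the same substituents. The drawn product holds a five-membered ring of three nitrogens and two carbons. As drawn, from left to right, this step is a ring closure of an alpha-diazoimine to a 1,2,3-triazole.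

The open questions concern one saddle point. How high is the barrier of this step? From which point of the path is that barrier counted? How far does the number move when the same geometries are taken to another level, and when a continuum medium is added?

A barrier needs a convention before it can be quoted. Unless something else is named, an energy here is an electronic energy at ωB97M-V/def2-TZVP on geometries from B3LYP-D3(BJ)/def2-SVP in the gas phase, and a barrier is counted from the reactant at its lowest located minimum. The calculation finds a barrier of 9.4 kcal/mol in electronic energy above the reactant at its lowest located minimum at ωB97M-V/def2-TZVP//B3LYP-D3(BJ)/def2-SVP in the gas phase. The minimum at the reactant end of the path is a starting point of its own. The same saddle point, counted from there, carries a barrier of 8.0 kcal/mol in electronic energy above the minimum at the reactant end of the path at ωB97M-V/def2-TZVP//B3LYP-D3(BJ)/def2-SVP in the gas phase.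

The level of theory comes next, with the geometries held fixed while the energy is taken again. With the saddle point and the minima on both sides kept as optimised at B3LYP-D3(BJ)/def2-SVP, the barrier in electronic energy above the reactant at its lowest located minimum in the gas phase comes to 8.3 kcal/mol at B3LYP-D3(BJ)/def2-SVP, 12.3 kcal/mol at M06-2X/def2-TZVP, 9.4 kcal/mol at ωB97X-D/6-311+G(d,p), 8.8 kcal/mol at ωB97X-D/def2-SVP and 9.4 kcal/mol at ωB97M-V/def2-TZVP. Each shift is read against the level that produced the geometries. Set against B3LYP-D3(BJ)/def2-SVP, M06-2X/def2-TZVP//B3LYP-D3(BJ)/def2-SVP raises the barrier, counted from the reactant at its lowest located minimum, by 3.9 kcal/mol, both in electronic energy in the gas phase. In the same comparison, set against B3LYP-D3(BJ)/def2-SVP, ωB97X-D/def2-SVP//B3LYP-D3(BJ)/def2-SVP moves the barrier, counted from the reactant at its lowest located minimum, by 0.5 kcal/mol, which counts as about the same, both in electronic energy in the gas phase.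

The medium comes last, with two continuum models for each of two solvents. For the first solvent, going from the gas phase to a conductor-like polarizable continuum model of acetonitrile at B3LYP-D3(BJ)/def2-SVP, in electronic energy, moves the barrier, counted from the reactant at its lowest located minimum, by 0.2 kcal/mol, which counts as about the same. With the second model, going from the gas phase to the SMD (solvation model based on density) continuum model of acetonitrile at B3LYP-D3(BJ)/def2-SVP, in electronic energy, moves the barrier, counted from the reactant at its lowest located minimum, by 0.3 kcal/mol, which counts as about the same. For the second solvent, going from the gas phase to a conductor-like polarizable continuum model of toluene at B3LYP-D3(BJ)/def2-SVP, in electronic energy, moves the barrier, counted from the reactant at its lowest located minimum, by 0.2 kcal/mol, which counts as about the same. With its second model, going from the gas phase to the SMD (solvation model based on density) continuum model of toluene at B3LYP-D3(BJ)/def2-SVP, in electronic energy, moves the barrier, counted from the reactant at its lowest located minimum, by 0.4 kcal/mol, which counts as about the same.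

Where does the step lead? The step has a -31.1 kcal/mol reaction energy in electronic energy between the minima at the two ends of the path at ωB97M-V/def2-TZVP//B3LYP-D3(BJ)/def2-SVP in the gas phase. The step shows a -26.7 kcal/mol reaction energy in electronic energy between the minima at the two ends of the path at B3LYP-D3(BJ)/def2-SVP in the gas phase.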